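Exam question: for `O=C(N(c1[c:8](cccc1)[O-:5])c1c2ccccc2n(c1)C(=O)C)C.[Br:9][CH2:1]c1ccc(F)cc1>>c1ccc([c:8]([O:5][CH2:1]c2ccc(cc2)F)c1)N(c1cn(c2ccccc21)C(=O)C)C(C)=O.[Br-:9]`, what is the barrier, and how long are O5-C1 and C1-Br9 at the transition state?

The forecaster could see the structures, the bonds that change, the level and the medium; it could see no number of the calculation. The change drawn is a substitution of halide by an aryloxide. In the substrate O5 carries the negative charge and is bonded to C8. In the fluorobenzyl bromide C1 is bonded to Br9. O5-C1 forms and C1-Br9 breaks.

The forecaster reasoned that the charge on O5 would be spread into its ring, which should make O5 less reactive than an alkoxide. It reasoned that O5 would remain a bare anion. The forecaster judged that C1 would be a favourable primary benzylic carbon and that bromide would be a good leaving group. It expected the ring at C1 to stabilise the transition state by conjugation. The forecaster thought that the ortho group might hinder the approach slightly. It also thought that contacts with the amide and indole groups might bind the partners more strongly, which could raise the barrier. From these points the forecaster inferred a figure for the barrier. For the geometry, it reasoned that a clearly exothermic step should favour a somewhat early transition state. It also assumed that both partial bonds would be long in a benzylic substitution. The forecaster therefore expected a stretched C1-Br9 and an O5-C1 distance well beyond a normal ether bond.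

The source of geometries and energies is OrbMol v2, a neural network potential. Values are gas-phase electronic energy, counted from the complex of both partners, if nothing else is said.

On the height of the step, the calculation shows a 10.9 kcal/mol barrier. The blind forecast of 10.0 kcal/mol for the barrier came out 0.9 kcal/mol too low. The barrier comes from a single starting conformer.

Now the geometry. Bond orders (Wiberg) and charges are from GFN2-xTB. Around the reacting carbon, the optimised structure has an angle O5-C1-Br9 of 169° at the saddle. The substrate has given up charge at the saddle point, and the fluorobenzyl bromide has taken up charge at the saddle point.

For the leaving bromide, the computed distances are C1-Br9 at 1.99 Å at the path's reactant end and C1-Br9 at 2.42 Å at the transition state. The forecast of 2.35 Å for C1-Br9 proved 0.07 Å too short. Beside that distance stands a bond order of 0.50 for C1-Br9.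

The oxygen side shows a bond order of 0.28 for O5-C1 and a bond order of 1.29 for C8-O5. Its distances, in the calculation, are O5-C1 at 1.45 Å in the path's last minimum and O5-C1 at 2.07 Å at the transition state. The guess of 2.05 Å for O5-C1 came out 0.02 Å too short. The potential was built to copy ωB97M-V/def2-TZVPD.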